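A: One ring nitrogen carries an acetyl group; the other carries a stereogenic carbon bearing a hydrogen, a carboxylic acid and an indole. Here is the whole molecule: `CC(=O)[N:1]1[CH2:3][CH2:4][N:2]([C@H](C(=O)O)c2c(C(=O)O)n(Cc3ccccc3)c3ccccc23)[CH2:5][CH2:6]1`.

B: The indole joins that carbon through its ring carbon beside the one holding a further carboxylic acid, and a benzyl group sits on the indole nitrogen.

A: The origin of the coordinates and energies is the neural network potential OrbMol v2.

B: Which atoms take part in the motion?

A: The moving part runs C3-C4-N2-C5-C6-N1, and the bond from N1 back to C3 closes the ring. The acetyl group hangs on N1, at one end of the ring, and the whole indole arm hangs on N2, at the other end.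

B: Then C3-C4 forms one bridge between the nitrogens and C5-C6 forms the other.

A: The motion is a piperazine ring leaving its chair.

B: Which shape does the ring reach?

A: The ring starts as a chair and finishes as a boat-like form.

B: The drawing leaves the nitrogens open. How does the geometry at N1, bearing the acetyl group, change along the way?

A: The sum of the three bond angles at N1 is about 360° in the chair, 357° in the transition state and about 360° in the boat-like form.

B: And at N2, bearing the indole arm?

A: The total of the bond angles around N2 is about 345° in the chair, 350° at the saddle point and about 355° in the boat-like form.

B: What does the step cost?

A: Barriers count from the starting form, in gas-phase electronic energy, except where stated. The ring faces a 9.4 kcal/mol barrier in electronic energy.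

B: A single initial conformer stands behind the barrier.

A: Where does the step end in energy?

B: The end lies 6.4 kcal/mol above the start in electronic energy. From there the ring meets a barrier of 3.0 kcal/mol in electronic energy for the way back.

A: The potential mimics ωB97M-V/def2-TZVPD.

B: What do the thermal terms add?

A: The calculation gives 10.2 kcal/mol as the free energy of activation at 298 K (low modes treated after Grimme). In free energy at 298 K, the end minus the start is 6.8 kcal/mol.

B: Does this step carry the ring all the way through to the other chair?

A: The opposite chair lies beyond this step and was not computed.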